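`C/[N:9]=[C:2](\c1cccc(C#N)c1)[O:8][C:3](C)=O`

A methyl group on N9, a phenyl ring on C2 and an acetyl group on O8 are what the left side of `C/[N:9]=[C:2](\c1cccc(C#N)c1)[O:8][C:3](C)=O>>C[N:9]([C:2](c1cccc(C#N)c1)=[O:8])[C:3](C)=O` shows at the reacting atoms. As drawn, from left to right, this step is a Mumm rearrangement.

One molecule goes in and one comes out, and both sides hold the same atoms, so this is an isomerisation with no partner. The starting molecule has a single ring, the benzene ring, and all the reacting atoms stand in the open chain attached to it. C2 carries three things: that ring, a double bond to N9 and a single bond to O8. The ring bears a cyano group meta to C2, drawn unchanged on both sides of the arrow. N9 has two neighbours, C2 and its methyl carbon. O8 is the bridge between C2 and C3, the carbonyl carbon of the acetyl group. C3 also bears a methyl group and its carbonyl oxygen, and the step leaves both of these in place.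

The acetyl group changes its home: C3 lets go of O8 and takes up N9. N9-C3 forms and O8-C3 breaks in the same step. C2-O8 rises to a double bond, and C2-N9 drops to a single bond. New in the product is a nitrogen bonded to three carbons, the methyl carbon, C2 and C3, and a carbonyl group at C2 that holds O8 and the ring. N9 now stands between two carbonyl groups, which makes the product an imide.

Geometries from B3LYP-D3(BJ)/def2-SVP; on them electronic energies in the gas phase, barriers from the reactant at its lowest located minimum. At B3LYP-D3(BJ)/def2-SVP this step's barrier is 17.6 kcal/mol, at B3LYP-D3(BJ)/def2-TZVP 18.1 kcal/mol: a move by +0.5 kcal/mol. In its class, 96 steps computed alike, the same change comes to -0.1 kcal/mol in the median and to between -0.6 kcal/mol and +0.5 kcal/mol in eight of ten: this step lies at the upper edge of that span. Between B3LYP-D3(BJ)/def2-SVP and B3LYP-D3(BJ)/def2-TZVP the class's median move is small, -0.1 kcal/mol: on a next step of this class computed alike it is the allowance that counts: 0.6 kcal/mol around the barrier at B3LYP-D3(BJ)/def2-SVP with the median added, as in eight of ten or more of these steps. For this step too the sum came within the allowance: 17.5 kcal/mol, 0.6 kcal/mol from its barrier at B3LYP-D3(BJ)/def2-TZVP; without the median added the miss is 0.5 kcal/mol; this step is one of the 96 steps counted.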